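Take the bonds that have to be made and broken in `COC(OC)[CH2:5][OH:3].COC[N:6]=[CH2:8]>>COC(OC)[CH:5]=[O:3].COC[NH:6][CH3:8]`: H5-C8 and H3-N6 form, H5-C5 and O3-H3 break. Two further bonds change as well: C5-O3 rises to a double bond, and C8-N6 drops to a single bond.

What do you have on the left? You have `COC([CH2:5][OH:3])OC` and `[CH2:8]=[N:6]COC`. In the first of these, C5 carries the oxygen O3, and the neighbouring carbon carries two methoxy groups. O3 holds H3, while C5 holds H5 and a second hydrogen that stays in place. In the other molecule, N6 is double-bonded to the methylene end C8, and N6 also carries a methoxymethyl group.

And what do you have on the right? You have `COC([CH:5]=[O:3])OC` and `[CH3:8][NH:6]COC`. In the first, C5 is an aldehyde carbon, double-bonded to O3, with its second hydrogen still attached. In the other, N6 holds the former H3, and C8 holds the former H5 as a third hydrogen, so C8 is a methyl group. Each hydrogen therefore changes partner: H3 moves from O3 to N6, and H5 moves from C5 to C8.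

The step drawn here, read from left to right, is an uncatalysed transfer of two hydrogens from an alcohol to an imine.

Now let us turn to the calculation and follow the path. The setting, unless another is named: electronic energy, B3LYP-D3(BJ)/def2-SVP, the gas phase, with a barrier measured from the complex of the two partners. By bond order is meant the Wiberg bond order in the IAO basis.

Look at H3 and H5, each with its two bonds: 1% of the way along the stretch of the path in which the bonds change, the electronic energy at B3LYP-D3(BJ)/def2-SVP in the gas phase lies 14.0 kcal/mol above the complex of the two partners; H5-C8 measures 1.94 Å (bond order 0.05), H3-N6 measures 1.65 Å (0.15), H5-C5 measures 1.10 Å (0.89), O3-H3 measures 0.99 Å (0.72).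

Where does the transition state lie? The transition state comes at 46% of the stretch of the path in which the bonds change.

What do H3 and H5 show at that place? 46% of the way along the stretch of the path in which the bonds change, the electronic energy at B3LYP-D3(BJ)/def2-SVP in the gas phase lies 29.5 kcal/mol above the complex of the two partners; H5-C8 measures 1.55 Å (bond order 0.30), H3-N6 measures 1.16 Å (0.59), H5-C5 measures 1.24 Å (0.62), O3-H3 measures 1.35 Å (0.31).

How high is that climb? In the calculation it comes out as a barrier of 29.5 kcal/mol in electronic energy above the complex of the two partners at B3LYP-D3(BJ)/def2-SVP in the gas phase. Beside it stands a barrier of 36.6 kcal/mol in electronic energy above the complex of the two partners at ωB97M-V/def2-TZVP//B3LYP-D3(BJ)/def2-SVP in the gas phase.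

Is this transition state early, central or late? Early or late is judged here by the bond orders: on average the four forming and breaking bonds have come 47% of their way at the transition state (early under 40%, late over 60%), which makes it central; the place on the way, in per cent of the stretch, is a second measure.

The path has a single stage.

Now stay with the former H3 on N6 and the former H5 on C8: 97% of the way along the stretch of the path in which the bonds change, the electronic energy at B3LYP-D3(BJ)/def2-SVP in the gas phase lies 5.8 kcal/mol above the complex of the two partners; H5-C8 measures 1.12 Å (bond order 0.88), H3-N6 measures 1.02 Å (0.86), H5-C5 measures 1.92 Å (0.06), O3-H3 measures 1.84 Å (0.05).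

At 97% of that stretch the path is not yet at its end: the energy there lies 8.8 kcal/mol above the minimum at the product end of the path. For the step as drawn, the calculation finds a reaction energy of -3.0 kcal/mol in electronic energy between the minima at the two ends of the path at B3LYP-D3(BJ)/def2-SVP in the gas phase.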